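Start with what stays the same in both reactions. The second molecule is the same aldehyde in each, `O=Cc1ncco1`, and the reacting chain of carbon, nitrogen and sulfur is the same too. Here is the propyl case as drawn: `CCC[C:7]#[N+:2][S-:6].c1coc([CH:3]=[O:8])n1>>CCC[C:7]1=[N:2][S:6][C@@H:3](c2ncco2)[O:8]1`. Read the labels with care. Two bonds form, C7-O8 and S6-C3, while C7-N2 drops from a triple to a double bond and O8-C3 drops to a single bond. A new ring closes through C7, N2, S6, C3 and O8. The other starting molecule carries the same labels: `C1COC([C:7]#[N+:2][S-:6])O1`.

So what has changed? One group, the one on C7: propyl in one member, 1,3-dioxolan-2-yl in the other. Where does that group sit relative to the reacting atoms? Directly on one of them, an atom that takes on a new bond, C7-O8.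

That leaves you with three questions. Does the swap touch the barrier? Do the two new bonds at the transition state come along differently from one member to the other? And where does each step end?

Begin with the barrier. For the energies, what follows is electronic energy at ωB97M-V/def2-TZVP on geometries from B3LYP-D3(BJ)/def2-SVP in the gas phase, with each barrier counted from the separated molecules, wherever nothing else is named. In the calculation, going from the propyl member to the 1,3-dioxolan-2-yl member lowers the barrier in electronic energy above the separated molecules at ωB97M-V/def2-TZVP//B3LYP-D3(BJ)/def2-SVP in the gas phase by 1.7 kcal/mol, from 0.8 kcal/mol to -0.9 kcal/mol.

Now look at each member's transition state. The opening question goes to C7-O8, on the carbon that carries the group; then comes S6-C3. How far has each bond come? Here, by bond order is meant the Wiberg bond order in the IAO basis, at B3LYP-D3(BJ)/def2-SVP. As for the position on the path, the transition state is early in both members. Bond by bond, the two members are about the same in the mean share of their change in bond order that the two forming bonds have made, the share of its change in bond order that C7-O8 has made, the share of its change in bond order that S6-C3 has made and the synchronicity, all at the transition state.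

Where does the step end? The reaction energy in electronic energy between the separate, relaxed molecules of the two sides at ωB97M-V/def2-TZVP//B3LYP-D3(BJ)/def2-SVP in the gas phase for the 1,3-dioxolan-2-yl member, -43.0 kcal/mol, is lower than that for the propyl member, -41.1 kcal/mol.

How far does the effect on the barrier hang on the method? You can judge that for yourself, given that the barrier in electronic energy above the separated molecules at B3LYP-D3(BJ)/def2-SVP in the gas phase for the propyl member, -3.5 kcal/mol, is higher than that for the 1,3-dioxolan-2-yl member, -4.9 kcal/mol.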